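Which bonds change in this molecule, and how high is the barrier of the step?

Let us take it patiently, from the drawing. The step as drawn is `COCc1cccc[c:7]1[O:1][C:5](SC)=[S:8]>>COCc1cccc[c:7]1[S:8][C:5](SC)=[O:1]`. The reactant has a benzene ring with two neighbouring substituents. C7 is the ring carbon that bears O1, and the ring carbon next to C7 bears a methoxymethyl group. O1 is joined to C5, and C5 carries a doubly bonded S8 and a methylthio group. The reacting atoms C7, O1, C5 and S8 make an open chain in the reactant, with S8 at its end.

As drawn, from left to right, this step is a 1,3 shift of an aryl group from oxygen to sulfur in O-aryl thiono compounds.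

At the ring carbon, C7-O1 breaks and C7-S8 forms. Within the chain, O1-C5 rises to a double bond and C5-S8 drops to a single bond. In the product, C7 bears sulfur, and C5 is a carbonyl carbon with two sulfur neighbours: S8 and the sulfur of the methylthio group.

On geometries from B3LYP-D3(BJ)/def2-SVP throughout: electronic energies in the gas phase, with barriers from the reactant at its lowest located minimum.

This step's barrier is 44.4 kcal/mol at M06-2X/def2-TZVP and 41.6 kcal/mol at ωB97M-V/def2-TZVP: it moves by -2.8 kcal/mol.

In its class 253 steps are computed alike, median move -2.6 kcal/mol; the middle eight tenths reach from -2.8 kcal/mol to -2.4 kcal/mol: this step lies at the lower edge of that span.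

The ωB97M-V/def2-TZVP barrier of a next step computed alike is estimated from its M06-2X/def2-TZVP barrier by adding the class's median, and 0.2 kcal/mol is the allowance: no fewer than eight of ten counted steps lay within the allowance.

With no median added, this step's two barriers, 44.4 kcal/mol and 41.6 kcal/mol, are 2.8 kcal/mol apart; once the median is added the distance is 0.2 kcal/mol (the sum: 41.8 kcal/mol): within the allowance.

This step belongs to the 253 steps counted.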